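How high is the barrier for each of these amides? Energies and coordinates were computed with OrbMol v2 (a neural network potential). Now to the drawings, where the numbers can wait a while.

`c1nc(NCc2ccncc2)[c:2]([C:3]([N:1]2[CH2:5]Cc3cc(c(cc3[C@H:6]2c2ccco2)OC)OC)=[O:4])cc1` is compound P. Its amide nitrogen N1 sits inside a tetrahydroisoquinoline ring, and the fused benzene ring carries methoxy groups. N1 holds C5, a ring methylene, and C6, a ring carbon that bears a furan ring. The carbonyl carbon C3, with O4, is bonded to C2 of a pyridine ring, and the neighbouring ring position holds an amino group with a pyridylmethyl arm.

`S(=O)(=O)(N1[C@@H](C(=O)NC=C1)[CH2:12][C:7](=[O:8])[N:9]1[CH2:11][C@@H](N2CCCC2)C[CH2:10]1)c1cc(c(cc1C)Cl)C` is compound Q. Here N9 sits in a pyrrolidine ring, and C10 and C11 are both methylenes. The ring carbon bonded to C11 carries a second pyrrolidine ring through its nitrogen. The carbonyl carbon C7, with O8, is bonded to C12, a methylene that leads into a partly unsaturated ring with an amide of its own and a sulfonyl nitrogen. The sulfonyl group leads on to a benzene ring with chlorine and methyl groups.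

At the moving part the pattern repeats: a carbonyl carbon on a nitrogen that lies in a ring and holds two ring carbons. The details change, though. P has a branched C6 facing a methylene C5, while Q has methylenes on both positions. The carbonyl carbon holds an aromatic carbon in P and a methylene in Q.

In each the step is a turn about the carbon-nitrogen bond of a tertiary amide. Take P first. In the form it leaves C5 of compound P stands on the side of O4, and in the form it reaches C6 does. C3-C2 of compound P turns as well on the way. C3-N1 of compound P reads 1.43 Å at the saddle, against 1.37 Å in the form it leaves and 1.36 Å in the form it reaches. Barriers count from the first minimum, in gas-phase electronic energy. The calculation returns a 14.3 kcal/mol barrier for compound P. A single starting conformer stands behind each barrier. The step of compound P ends 1.5 kcal/mol above its start.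

Now Q. The side of O8 of compound Q is held by C11 in the form it leaves and by C10 in the form it reaches. A turn about C12-C7 of compound Q comes with the motion. C7-N9 of compound Q moves from 1.35 Å through 1.43 Å in the transition state to 1.35 Å. Its path climbs over a barrier of 19.4 kcal/mol for compound Q. End minus start of compound Q comes to 0.0 kcal/mol, and the two count as level.

Time to set the pair side by side. From compound P to compound Q the barrier goes up by 5.1 kcal/mol. Look again at the furan-bearing ring carbon and pyridine ring of P, then at the methylenes around the amide of Q. These molecules differ in more than the groups beside the axis. The pyridylmethyl arm of P and the sulfonyl-bearing ring of Q both sit in the computed structures too. OrbMol v2 was built to copy ωB97M-V/def2-TZVPD. Last note to myself before moving on. A single saddle point was computed for each molecule, and others may exist.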